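Student: My notes quote several numbers for the barrier of one saddle point, so which of them is the barrier of this step?

Tutor: Let us take the structures slowly, beginning with the drawing: `N#Cc1cccc([C:3](=[O:8])[CH2:7][C:2](=[O:9])[O-:1])c1>>N#Cc1cccc([C:3]([O-:8])=[CH2:7])c1.[C:2](=[O:9])=[O:1]`. C2 is the carboxylate carbon, carrying O1 and O9, and it is bonded to the methylene carbon C7. On the other side of C7 sits the ketone carbon C3, which holds O8 and a benzene ring, and that ring also bears a cyano group. As drawn, from left to right, this step is a loss of carbon dioxide from a beta-keto carboxylate.

Now compare the two sides. C2-C7 breaks, and C2 leaves with O1 and O9 as carbon dioxide. C7-C3 rises to a double bond, C3-O8 drops to a single bond, and O1-C2 rises to a double bond. The formal negative charge stands on O1 on the left and on O8 on the right.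

Three questions are open. How high is the saddle point between these two ends? Does that height change when the same structures are treated by another method? And where does the step end, measured from its start?

Any barrier needs its terms stated: the level is ωB97M-V/def2-TZVP//B3LYP-D3(BJ)/ma-def2-SVP (with p functions on hydrogen) in a conductor-like polarizable continuum model of water, the energies are given in electronic energy and a barrier is counted from the reactant at its lowest located minimum, unless something else is named; the geometries were optimised in that medium too. The calculation arrives at a 22.2 kcal/mol barrier at ωB97M-V/def2-TZVP//B3LYP-D3(BJ)/ma-def2-SVP (with p functions on hydrogen) in a conductor-like polarizable continuum model of water, in electronic energy, above the reactant at its lowest located minimum.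

That is one correct answer to your question, and the same saddle point carries others. Now keep the geometries and change only the method for the energy. Level after level on the same structures (the saddle point and the minima on both sides, from B3LYP-D3(BJ)/ma-def2-SVP (with p functions on hydrogen)), the barrier in electronic energy above the reactant at its lowest located minimum in a conductor-like polarizable continuum model of water reads 22.4 kcal/mol at B3LYP-D3(BJ)/ma-def2-SVP (with p functions on hydrogen), 18.0 kcal/mol at B3LYP-D3(BJ)/def2-TZVP, 21.5 kcal/mol at M06-2X/def2-TZVP, 20.6 kcal/mol at PBE0-D3(BJ)/def2-TZVP and 22.2 kcal/mol at ωB97M-V/def2-TZVP.

Where does the step lead? It leads to `C=C([O-])c1cccc(C#N)c1` and `O=C=O`. The step has a reaction energy of 20.4 kcal/mol at B3LYP-D3(BJ)/ma-def2-SVP (with p functions on hydrogen) in a conductor-like polarizable continuum model of water, in electronic energy, between the minima at the two ends of the path. It also has a reaction energy of 18.2 kcal/mol at ωB97M-V/def2-TZVP//B3LYP-D3(BJ)/ma-def2-SVP (with p functions on hydrogen) in a conductor-like polarizable continuum model of water, in electronic energy, between the minima at the two ends of the path.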